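`CC(=O)N1[CH2:5][CH:9]=[C:1](c2ccoc2)[CH2:8]1`

Trust the drawing and nothing else. An acetyl group sits on the ring nitrogen, and that nitrogen is bonded to both C5 and C8. C5 carries H5 and is joined to C9; C8 carries H8 and is joined to C1. C1 bears the furan ring, and C9 and C1 share the double bond of the five-membered ring as drawn. Written out, the step is `CC(=O)N1[CH2:5][CH:9]=[C:1](c2ccoc2)[CH2:8]1>>CC(=O)n1[cH:5][cH:9][c:1](-c2ccoc2)[cH:8]1.[H][H]`. The step drawn here, read from left to right, is a loss of dihydrogen from a five-membered ring (a 1,4-elimination across the ring). Which bonds must change? H5-C5 and C8-H8 break, and H5-H8 forms.

From these structures the forecaster reasoned that the two methylene ends would be nearly equivalent. It expected both carbon-hydrogen bonds to break essentially together, with the bond between the two hydrogens forming in the same motion. The forecaster pictured the transition state roughly midway along the path. It expected the whole event to run as a single stage. The forecaster argued that stretching two carbon-hydrogen bonds against a partly assembled new bond would be costly. It judged that the acetyl group and the furan ring would leave the character of the step much the same.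

Whether any of that stands is for the calculation to say, and its terms come first. Energies are given in electronic energy at B3LYP-D3(BJ)/def2-SVP in the gas phase and a barrier is counted from the minimum at the reactant end of the path, unless something else is named. By bond order is meant the Wiberg bond order in the IAO basis, by charge the IAO charge.

How long are H5-H8, H5-C5 and C8-H8 on the way up? 27% into the stretch of the path in which the bonds change, the electronic energy at B3LYP-D3(BJ)/def2-SVP in the gas phase stands at 54.7 kcal/mol above the minimum at the reactant end of the path; H5-H8 is 1.25 Å long (bond order 0.24), H5-C5 is 1.43 Å long (0.62), C8-H8 is 1.39 Å long (0.64).

Where does the transition state lie? The transition state lies at 36% of the stretch of the path in which the bonds change. The blind forecast that the transition state would be central holds: early or late is judged here by the bond orders: on average the three forming and breaking bonds have come 46% of their way at the transition state (early under 40%, late over 60%), which makes it central; the place on the way, in per cent of the stretch, is a second measure.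

How high does it stand? The calculation gives a 60.6 kcal/mol barrier in electronic energy above the minimum at the reactant end of the path at ωB97M-V/def2-TZVP//B3LYP-D3(BJ)/def2-SVP in the gas phase, beside a 58.0 kcal/mol barrier in electronic energy above the minimum at the reactant end of the path at B3LYP-D3(BJ)/def2-SVP in the gas phase. The blind forecast of 40.0 kcal/mol for the barrier in electronic energy above the minimum at the reactant end of the path at B3LYP-D3(BJ)/def2-SVP in the gas phase was 18.0 kcal/mol too low.

Do H5-C5 and C8-H8 really share the work? Along the path H5-C5 and C8-H8 change together. Is one of the two further along at the transition state? H5-C5 and C8-H8 are about equally far along at the transition state. And H5-H8, does it wait for H5-C5? The blind forecast that the two bonds would change together along the path holds: along the path H5-C5 and H5-H8 change together. How many stages does the whole path need? The forecast that the path would run in one stage holds: the path has a single stage.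

What is left of H5-C5 and C8-H8 beyond the saddle point, and how short has H5-H8 become? 51% into the stretch of the path in which the bonds change, the electronic energy at B3LYP-D3(BJ)/def2-SVP in the gas phase stands at 53.4 kcal/mol above the minimum at the reactant end of the path; H5-H8 is 0.89 Å long (bond order 0.66), H5-C5 is 1.68 Å long (0.25), C8-H8 is 1.64 Å long (0.26). The point at 51% of that stretch is not the path's end: its energy stands 38.8 kcal/mol above the minimum at the product end of the path. The step has a reaction energy that comes to 14.6 kcal/mol in electronic energy between the minima at the two ends of the path at B3LYP-D3(BJ)/def2-SVP in the gas phase.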